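`N#CC[N:4]=[N+:9]=[N-:6].Fc1ccc([C:5]#[CH:2])cc1`

Two bonds have to be made: N4-C5 forms and N6-C2 forms. Nothing is broken outright. The azide `N#CC[N:4]=[N+:9]=[N-:6]` carries a cyanomethyl group on N4, and N9 lies between N4 and the terminal N6. The alkyne `Fc1ccc([C:5]#[CH:2])cc1` carries the fluorophenyl ring on C5 and a hydrogen on C2. In the product `N#CC[n:4]1[n:9][n:6][cH:2][c:5]1-c1ccc(F)cc1` the atoms N4, N9, N6, C2 and C5 make up a ring of five atoms, with the aryl group and the cyanomethyl group on neighbouring ring atoms.

The drawn structures leave several things open. How high is the climb? Where on the path does the transition state stand? How do the two new bonds look at the points along the way, and does the ring close in a single passage or with a stop between?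

To speak of energies and of bonds a convention is needed. For the energies, barriers are counted from the complex of the two partners; unless something else is named they are given in electronic energy, in the gas phase, at B3LYP-D3(BJ)/def2-SVP. For the bonds, the bond orders are of Wiberg's kind, in the IAO basis and the charges are IAO charges.

The question of a stop comes before the others. According to the computed path, the path runs in one stage. There is thus a single saddle point to find, and at it the reacting atoms form a ring of five atoms.

What do the two contacts between the partners look like close to the top of the climb? The things to look at are the two distances across the gap, nitrogen to carbon at each end of the azide, and the bond orders that go with them. In the calculation, 24% into the stretch of the path in which the bonds change, the electronic energy at B3LYP-D3(BJ)/def2-SVP in the gas phase stands at 19.1 kcal/mol above the complex of the two partners; N4-C5 is 2.30 Å long (bond order 0.19), N6-C2 is 2.16 Å long (0.28).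

Where is the top itself? On the scale of the bond changes, the transition state comes at 28% of the stretch of the path in which the bonds change. As a verdict on this position, judged by how far the bond changes have come, the transition state is early.

How high is it? The saddle point stands for a 19.3 kcal/mol barrier in electronic energy above the complex of the two partners at B3LYP-D3(BJ)/def2-SVP in the gas phase. A single-point energy on the same geometry yields a 23.7 kcal/mol barrier in electronic energy above the complex of the two partners at ωB97M-V/def2-TZVP//B3LYP-D3(BJ)/def2-SVP in the gas phase.

Past the top, the thing to watch is the place where each new bond reaches the midpoint of its change. For the bond at the substituted nitrogen, N4-C5 is half changed at 59% of the stretch of the path in which the bonds change. For the bond at the terminal nitrogen, N6-C2 is half changed at 49% of that stretch.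

What remains is the product end of the path. There the ring is drawn as closed, with the hydrogen still on C2 and the fluorophenyl ring still on C5. What are the lengths and bond orders of the two ring bonds there, and where does the energy stand? At this end, 99% into the stretch of the path in which the bonds change, the electronic energy at B3LYP-D3(BJ)/def2-SVP in the gas phase stands at 53.8 kcal/mol below the complex of the two partners; N4-C5 is 1.45 Å long (bond order 1.15), N6-C2 is 1.38 Å long (1.29).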